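Look first at what sits on the reacting atoms in `C=C[C:2]#[N+:3][O-:9].C1CC1[C:7]#[CH:8]>>C=C[c:2]1[n:3][o:9][c:7](C2CC2)[cH:8]1`. C2 carries a vinyl group and is triple-bonded to N3, and N3 carries O9. On the other partner, C7 carries a cyclopropyl group and C8 carries one hydrogen. As drawn, from left to right, this step is a 1,3-dipolar cycloaddition of a nitrile oxide to an alkyne. What has to happen? C2-C8 and O9-C7 form, and a ring of five atoms closes.

What would you expect from these structures alone? The forecaster judged that the vinyl group on C2 should stabilise the dipole and slightly raise the barrier. The cyclopropyl group on C7 was thought to activate the alkyne modestly. The forecaster inferred its barrier from these two effects set against each other. The forecaster reasoned that an aromatic product and the trade of two pi bonds for two sigma bonds should make the step strongly exothermic. It reasoned that vinyl conjugation in the product would partly offset the conjugation lost from the dipole.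

How high is the climb, then? For what follows, unless something else is named, an energy here is an electronic energy at ωB97M-V/def2-TZVP on geometries from B3LYP-D3(BJ)/def2-SVP in the gas phase and a barrier is counted from the separated molecules. The calculation finds a 14.7 kcal/mol barrier in electronic energy above the separated molecules at ωB97M-V/def2-TZVP//B3LYP-D3(BJ)/def2-SVP in the gas phase. The blind forecast of 13.0 kcal/mol for the barrier in electronic energy above the separated molecules at ωB97M-V/def2-TZVP//B3LYP-D3(BJ)/def2-SVP in the gas phase came out 1.7 kcal/mol too low, which counts as a hit.

But from where do you count? Take the complex of the two partners as your zero, and you have a 20.1 kcal/mol barrier in electronic energy above the complex of the two partners at ωB97M-V/def2-TZVP//B3LYP-D3(BJ)/def2-SVP in the gas phase. The same question comes up at the level of the geometries: how far apart do the two zeros lie there? Counted from the complex of the two partners the barrier in electronic energy at B3LYP-D3(BJ)/def2-SVP in the gas phase is 6.8 kcal/mol higher than counted from the separated molecules. Keep basis-set superposition in mind: with a double-zeta basis, partners that sit close use each other's basis functions, so the complex and the saddle point both come out a few kcal/mol too low relative to the separated molecules.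

Now keep the geometries and change the method. What does each level give? Side by side, the barrier in electronic energy above the separated molecules in the gas phase, always with the saddle point and the minima on both sides as optimised at B3LYP-D3(BJ)/def2-SVP, comes to 10.2 kcal/mol at B3LYP-D3(BJ)/def2-SVP, 13.5 kcal/mol at B3LYP/6-31G(d), 10.6 kcal/mol at PBE0-D3(BJ)/def2-SVP, 14.3 kcal/mol at ωB97X-D/def2-SVP and 14.7 kcal/mol at ωB97M-V/def2-TZVP. Take the shifts one at a time. With B3LYP-D3(BJ)/def2-SVP as the reference, B3LYP/6-31G(d)//B3LYP-D3(BJ)/def2-SVP gives a barrier, counted from the separated molecules, that is 3.3 kcal/mol higher, in electronic energy in the gas phase. Next, with B3LYP-D3(BJ)/def2-SVP as the reference, ωB97X-D/def2-SVP//B3LYP-D3(BJ)/def2-SVP gives a barrier, counted from the separated molecules, that is 4.1 kcal/mol higher, in electronic energy in the gas phase. Then, with B3LYP-D3(BJ)/def2-SVP as the reference, PBE0-D3(BJ)/def2-SVP//B3LYP-D3(BJ)/def2-SVP moves the barrier, counted from the separated molecules, by no more than 0.4 kcal/mol, in electronic energy in the gas phase: the two values count as about the same.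

Where does the step lead? The path ends with a reaction energy of -74.8 kcal/mol in electronic energy between the minima at the two ends of the path at B3LYP-D3(BJ)/def2-SVP in the gas phase. Next stands a reaction energy of -80.2 kcal/mol in electronic energy between the minima at the two ends of the path at ωB97M-V/def2-TZVP//B3LYP-D3(BJ)/def2-SVP in the gas phase. The separated molecules give a reaction energy of -85.2 kcal/mol in electronic energy between the separate, relaxed molecules of the two sides at ωB97M-V/def2-TZVP//B3LYP-D3(BJ)/def2-SVP in the gas phase. The blind forecast of -65.0 kcal/mol for the reaction energy in electronic energy between the separate, relaxed molecules of the two sides at ωB97M-V/def2-TZVP//B3LYP-D3(BJ)/def2-SVP in the gas phase came out 20.2 kcal/mol too high.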